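In `COC[C:8]#[N+:3][N-:2][C:1](c1ccccc1)=[O:6]>>COC[c:8]1[n:3][n:2][c:1](-c2ccccc2)[o:6]1` the one bond to make is C8-O6, and no bond has to break outright. The step drawn here, read from left to right, is a ring closure of an N-acyl nitrile imine to a 1,3,4-oxadiazole. The left side is an open chain, neutral overall, with two formal charges: plus on N3, minus on N2. Reading along it, C8 is triple-bonded to N3, N3 is singly bonded to N2, and N2 is singly bonded to C1, the carbonyl carbon of a benzoyl group, with O6 as its oxygen. The right side carries neither formal charge. It is a neutral five-membered ring with one oxygen, two adjacent nitrogens and two carbons. The new bond closes that ring. C1-O6 drops to a single bond, so the carbonyl is gone. N2-C1 rises to a double bond. C8-N3, drawn triple on the left, is drawn double on the right. C8 carries a methoxymethyl group, attached through its methylene carbon. C1 carries the phenyl ring of the benzoyl group. Neither C1 nor C8 bears a hydrogen. By reaction energy is meant the difference between the reactant and the product, each at its lowest located minimum; one set of geometries, optimised at B3LYP-D3(BJ)/def2-SVP, serves both levels; electronic energies in the gas phase are used throughout. This step's reaction energy reads -30.7 kcal/mol at B3LYP-D3(BJ)/def2-SVP and -31.5 kcal/mol at B3LYP-D3(BJ)/def2-TZVP, a shift of -0.8 kcal/mol. Within the class, over 134 counted steps, the median shift is +0.9 kcal/mol, with eight of ten between +0.1 kcal/mol and +1.4 kcal/mol; among those counted, this step lies under that span. For a further step in this class, the class's rule gives that step's reaction energy at B3LYP-D3(BJ)/def2-TZVP as the one at B3LYP-D3(BJ)/def2-SVP plus 0.9 kcal/mol; 0.8 kcal/mol is the margin, as far as that span reaches from the median; the margin is on the shift between the two levels alone, not on how accurate either level is. Applied to this step, the rule turns -30.7 kcal/mol into -29.8 kcal/mol (plus 0.9 kcal/mol); the calculation at B3LYP-D3(BJ)/def2-TZVP has -31.5 kcal/mol, a gap of 1.7 kcal/mol, outside the margin. With the geometries unchanged, a better level, ωB97M-V/def2-TZVP, gives this step a reaction energy of -40.5 kcal/mol.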